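`CC[S:1]CCC(=O)OC.C[C:4](=[O:9])[O:3][OH:5]`

Exam question: trace the step below along its reaction path, from the bonds that change to its barrier and its reaction energy.

Answer: S1-O5 and H5-O9 have to form; O5-H5 and O5-O3 have to break. The step as drawn is `CC[S:1]CCC(=O)OC.C[C:4](=[O:9])[O:3][OH:5]>>CC[S@@:1](CCC(=O)OC)=[O:5].C[C:4]([OH:9])=[O:3]`. On the left, S1 has two neighbours, both carbon: one belongs to an ethyl group, the other to a two-carbon chain that ends in a methyl ester. The ethyl group and the ester group appear alike on both sides of the arrow. In the peracid, C4 carries a methyl group, O9 by a double bond and O3 by a single bond; O3 is joined to O5, and O5 holds H5. On the right, O5 stands on S1 by a double bond, the former H5 stands on O9, and O3 remains on C4. The O3-C4 bond rises to a double bond and the C4-O9 bond drops to a single bond. O5 stands in three of the four bonds, S1-O5, O5-H5 and O5-O3, and H5 stands in two, O5-H5 and H5-O9.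

The step drawn here, read from left to right, is an oxidation of a sulfide or thiophene at sulfur by a peracid. The barrier is computed for the neutral sulfide and the neutral peracid in the gas phase, so it gives no rate, and this step alone does not show how a sulfide compares with its sulfoxide.

Now to the path. Here the level is B3LYP-D3(BJ)/def2-SVP in the gas phase, energies are told in electronic energy and a barrier is measured from the complex of the two partners, save where something else is named. Bond orders are Wiberg bond orders in the IAO basis and charges are IAO charges. The path runs in one stage.

Take the atoms S1, O5 and O3, then H5 and O9: the point at 4% of the stretch of the path in which the bonds change has an electronic energy at B3LYP-D3(BJ)/def2-SVP in the gas phase of 7.5 kcal/mol above the complex of the two partners, with 2.50 Å for S1-O5 (bond order 0.12), 1.80 Å for H5-O9 (0.09), 0.99 Å for O5-H5 (0.76), 1.52 Å for O5-O3 (0.85).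

Where does the transition state lie on this path? The transition state is reached at 31% of the stretch of the path in which the bonds change. The calculation gives a barrier of 11.2 kcal/mol in electronic energy above the complex of the two partners at B3LYP-D3(BJ)/def2-SVP in the gas phase. Beside it stands a barrier of 19.8 kcal/mol in electronic energy above the complex of the two partners at ωB97M-V/def2-TZVP//B3LYP-D3(BJ)/def2-SVP in the gas phase.

How far have the four bonds changed at that saddle point? The four forming and breaking bonds have made 23% of their change in bond order at the transition state, on average: by that measure (under 40% early, over 60% late) it is early; where it lies on the way, in per cent of the stretch, is another measure.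

Which has come further there, S1-O5 or H5-O9, and how do O5-O3 and O5-H5 stand? At the transition state, S1-O5 is further along than H5-O9, and at the transition state, O5-O3 is further along than O5-H5.

Do the bonds change together or one after the other? Along the path S1-O5 changes before O5-H5, and along the path H5-O9 lags behind O5-O3. For the two bonds to H5, along the path H5-O9 and O5-H5 change together.

The bonds to read next are O5-H5 and H5-O9, with S1-O5 and O5-O3 beside them: the point at 73% of the stretch of the path in which the bonds change has an electronic energy at B3LYP-D3(BJ)/def2-SVP in the gas phase of 0.6 kcal/mol above the complex of the two partners, with 1.79 Å for S1-O5 (bond order 0.85), 1.57 Å for H5-O9 (0.22), 1.06 Å for O5-H5 (0.63), 2.19 Å for O5-O3 (0.13). The path goes on beyond the point at 73% of that stretch: the energy there is still 44.0 kcal/mol above the minimum at the product end of the path. In the calculation the step has a reaction energy of -43.4 kcal/mol in electronic energy between the minima at the two ends of the path at B3LYP-D3(BJ)/def2-SVP in the gas phase. Oxidised sulfur needs a larger basis than def2-SVP. B3LYP-D3(BJ)/def2-SVP puts this step's reaction energy too high: on the same geometries ωB97M-V/def2-TZVP gives -52.7 kcal/mol.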